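In `COc1ccc([C@H](C)[CH:4]=[O+:9][BH3-:6])cc1>>COc1ccc([C@H](C)[CH2:4][O:9][BH2:6])cc1` the bond to be made is H6-C4 and the bond to be broken is B6-H6. As drawn, from left to right, this step is a hydride shift from boron to carbon in the Lewis adduct of a borane and a carbonyl compound. The reactant, `[BH3-:6][O+:9]=[CH:4][C@@H](C)c1ccc(OC)cc1`, is the adduct of borane with an aldehyde. B6 carries three hydrogens, H6 among them, and a formal negative charge, and it is bound to O9, which carries a formal positive charge. O9 is doubly bound to C4. C4 carries one hydrogen of its own and is attached to a stereocentre, a carbon that bears a methyl group, a hydrogen and a benzene ring with a methoxy group para to that attachment. The product, `[BH2:6][O:9][CH2:4][C@@H](C)c1ccc(OC)cc1`, is an alkoxyborane with no formal charges. The C4-O9 bond drops to a single bond. C4 becomes a methylene carbon, carrying the former H6 and the hydrogen it already had. B6 is left with three neighbours, two hydrogens and O9, where the reactant has four. All barriers rest on electronic energies from B3LYP-D3(BJ)/def2-SVP; as its zero a barrier has the reactant at its lowest located minimum; nothing was optimised in a solvent model: the gas-phase geometries are kept, and the energy in such a model is computed on them as they are. The barrier of this step is 16.6 kcal/mol in the gas phase, 19.5 kcal/mol in a conductor-like polarizable continuum model of acetonitrile, a shift of +2.9 kcal/mol with the change of medium. Among the steps counted for the class, 257 in all, the shifts centre on a median of +2.8 kcal/mol, with eight of ten inside +2.0 kcal/mol to +3.4 kcal/mol; this step is one of the counted; it lies within that span. Turning to a further step of this class, the barrier in the gas phase plus 2.8 kcal/mol serves as the estimate of the one in the conductor-like model of acetonitrile, in most cases within 0.8 kcal/mol, the farthest that the span runs from its median; what the margin covers is the shift's spread among the counted steps, not a model's error. Taking this step as the case, 16.6 kcal/mol plus 2.8 kcal/mol is 19.4 kcal/mol, and the calculation in the conductor-like model of acetonitrile has 19.5 kcal/mol, a distance of 0.1 kcal/mol, inside the margin; had nothing been added, 2.9 kcal/mol would lie between the two.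

How often such an estimate holds was counted on some computed cases of the class; for further cases it may hold less often.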